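On the azide `Fc1ccc([N:1]=[N+:3]=[N-:6])cc1` the chain runs N1, N3, N6, and N1 carries the aromatic ring, which has its fluorine in the para position. On the alkene `CC(=O)[C:4](C)=[CH2:8]` the carbon C4 carries a methyl group and an acetyl group, while C8 is a methylene end. The reaction as drawn is `Fc1ccc([N:1]=[N+:3]=[N-:6])cc1.CC(=O)[C:4](C)=[CH2:8]>>CC(=O)[C@@:4]1(C)[N:1](c2ccc(F)cc2)[N:3]=[N:6][CH2:8]1`.

As drawn, from left to right, this step is a 1,3-dipolar cycloaddition of an azide to an alkene.

Two bonds form, N1-C4 and N6-C8, so the substituted carbon becomes bonded to the nitrogen that bears the aromatic ring, and a ring of five atoms closes. C4-C8 drops to a single bond, and N1-N3 drops to a single bond as well.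

How high is the climb to the saddle point of this step? And does that question have one answer, or several, once the kind of energy and the starting point of the count are left open?

A first number needs a convention. Unless something else is named, an energy here is an electronic energy at ωB97M-V/def2-TZVP on geometries from B3LYP-D3(BJ)/def2-SVP in the gas phase and a barrier is counted from the separated molecules. On that footing the calculation gives a barrier of 16.2 kcal/mol at ωB97M-V/def2-TZVP//B3LYP-D3(BJ)/def2-SVP in the gas phase, in electronic energy, above the separated molecules.

What happens when the electronic energy gives way to other kinds of energy? Zero-point energy is the vibrational energy that a molecule keeps even in its lowest vibrational state. With that term included, the step has a barrier of 17.1 kcal/mol at ωB97M-V/def2-TZVP//B3LYP-D3(BJ)/def2-SVP in the gas phase, in electronic energy with zero-point energy, above the separated molecules. Enthalpy comes next, with a barrier of 16.7 kcal/mol at ωB97M-V/def2-TZVP//B3LYP-D3(BJ)/def2-SVP in the gas phase, in enthalpy, above the separated molecules.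

What does free energy make of the same saddle point? The harmonic treatment yields a barrier of 30.2 kcal/mol at ωB97M-V/def2-TZVP//B3LYP-D3(BJ)/def2-SVP in the gas phase, in free energy (harmonic, 1 atm), above the separated molecules.

How much hangs on the low modes? Their separate treatment leads to a barrier of 31.0 kcal/mol at ωB97M-V/def2-TZVP//B3LYP-D3(BJ)/def2-SVP in the gas phase, in free energy (low modes after Grimme, 1 atm), above the separated molecules.

And the standard state? With the other standard state the harmonic treatment comes to a barrier of 28.3 kcal/mol at ωB97M-V/def2-TZVP//B3LYP-D3(BJ)/def2-SVP in the gas phase, in free energy (harmonic, 1 M), above the separated molecules. The low-mode treatment at that standard state comes to a barrier of 29.1 kcal/mol at ωB97M-V/def2-TZVP//B3LYP-D3(BJ)/def2-SVP in the gas phase, in free energy (low modes after Grimme, 1 M), above the separated molecules.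

So far every count began at the separated molecules. The two partners also form a complex at the reactant end of the path, a minimum of its own. How high is the saddle point above that minimum? From there the step needs a barrier of 22.7 kcal/mol at ωB97M-V/def2-TZVP//B3LYP-D3(BJ)/def2-SVP in the gas phase, in electronic energy, above the complex of the two partners. The low-mode free energy from the same minimum is a barrier of 24.5 kcal/mol at ωB97M-V/def2-TZVP//B3LYP-D3(BJ)/def2-SVP in the gas phase, in free energy (low modes after Grimme, 1 atm), above the complex of the two partners.

How far apart do the two zeros lie? Counted from the complex of the two partners the barrier in electronic energy at B3LYP-D3(BJ)/def2-SVP in the gas phase is 8.3 kcal/mol higher than counted from the separated molecules. One caution: in a basis of this size each partner borrows the other's basis functions once the two are close, which lowers the complex and the transition state by a few kcal/mol against the separated molecules (basis-set superposition).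

Where does the step lead? It ends at `CC(=O)[C@:4]1(C)[CH2:8][N:6]=[N:3][N:1]1c1ccc(F)cc1`, where C4 and C8 stand in the new ring beside N1, N3 and N6.

The path has a -17.6 kcal/mol reaction energy at B3LYP-D3(BJ)/def2-SVP in the gas phase, in electronic energy, between the minima at the two ends of the path.

The path also has a -22.4 kcal/mol reaction energy at ωB97M-V/def2-TZVP//B3LYP-D3(BJ)/def2-SVP in the gas phase, in electronic energy, between the minima at the two ends of the path.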